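What did the forecaster have to go on? Only the drawn reaction, `[H]/N=C/[CH2:1][C-:2]=[NH2+:3]>>[H]/N=C/[CH:1]=[CH:2]\[NH2:3]`, the list of bonds that change, and the level and medium of the calculation. No length, no energy and no bond order of the calculation was in view.

What do the drawings themselves say? In the reactant `[H]/N=C/[CH2:1][C-:2]=[NH2+:3]`, C1 carries H1 and sits between an imine carbon and C2, which is drawn with a negative formal charge next to a positively charged N3. In the product `[H]/N=C/[CH:1]=[CH:2]\[NH2:3]`, the former H1 stands on C2 and no formal charges are drawn. C1-H1 breaks and C2-H1 forms. C1, C2 and H1 make up a ring of three atoms at the transition state.

How did the forecaster reason toward a barrier? The forecaster pictured C2 as a carbene centre with an amino group beside it. It reasoned that donation from N3 into the vacant orbital on C2 would make C2 less eager to take up H1, and that this should push the barrier up. The forecaster argued that the imine group on C1 would weaken C1-H1 and spread out charge building on C1. It expected the neutral, conjugated product to be much more stable than the reactant, and it expected this to pull the barrier down. The forecaster thought that these effects would balance at an intermediate height.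

How did it picture the transition state? The forecaster inferred from the expected energy release that the transition state should be early. It expected H1 to be closer to C1 than to C2, with C1-H1 stretched moderately and C2-H1 still long.

The saddle point and the energies are the RGD1 data set's: electronic energies at B3LYP-D3/TZVP in the gas phase, each side as the set optimised it. The set assigned the saddle point to this reaction with a trained classifier and reports no path followed from it at a DFT level. Bond orders (Wiberg, IAO basis) and IAO charges are ours, at B3LYP-D3(BJ)/def2-SVP on the set's geometries.

Where does H1 stand with respect to C2? The optimised saddle point has a C2-H1 distance of 1.31 Å at the transition state. For this forming bond, the forecast of 1.40 Å for C2-H1 is 0.09 Å longer than the calculated value and counts as a hit.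

And with respect to C1? The same structure shows a C1-H1 distance of 1.33 Å. The forecast of 1.30 Å for C1-H1 is 0.03 Å shorter than the calculated value and counts as a hit.

How high is the climb? The calculation finds a barrier above the reactant that comes to 28.2 kcal/mol. On that height: the blind forecast of 24.0 kcal/mol for the barrier lies 4.2 kcal/mol under the calculated value.

What lies on the other side? The step comes with a -40.0 kcal/mol reaction energy. The way back has a reverse barrier above the product that comes to 68.2 kcal/mol.

How far have the bonds to H1 changed at the saddle point? In bond orders, C2-H1 has made 48% of its change in bond order at the transition state, and C1-H1 has made 53% of its change in bond order. On average the two forming and breaking bonds stand at 50% of their change in bond order. As to the position of the transition state, the blind forecast that the transition state would be early does not hold: the transition state is central.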